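Exam question: how does the reaction below run from its two reactants to its five-membered ring, where does its transition state lie, and how high is its barrier?

Two bonds have to be made in `[CH2:1]=[N+:4]=[N-:7].CC(=O)N[C:8](C)=[CH2:3]>>CC(=O)N[C@:8]1(C)[N:7]=[N:4][CH2:1][CH2:3]1`: C1-C3 and N7-C8. Nothing breaks outright. C1-N4 drops to a single bond, and C3-C8 drops to a single bond. N4-N7 is drawn double on both sides.

Reading the labels gives the roles of the atoms. The diazo reactant `[CH2:1]=[N+:4]=[N-:7]` has three atoms in a row: C1 is its methylene carbon, N4 is the central nitrogen with the formal positive charge, and N7 is the terminal nitrogen with the formal negative charge. In the other reactant, `[CH2:3]=[C:8](C)NC(C)=O`, C3 is the methylene end of the carbon-carbon double bond. C8 is the other carbon of that double bond, and it carries a methyl group and the amide nitrogen.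

C1 is joined to C3 and N7 is joined to C8, so a ring closes. The drawn ring holds five atoms, in the sequence C1, C3, C8, N7, N4: three from the diazo reactant and two from the other one. Both formal charges are gone in the drawn ring, and C8 is now a stereocentre bearing the methyl group, the amide nitrogen, C3 and N7.

As drawn, from left to right, this step is a 1,3-dipolar cycloaddition of a diazo compound to an alkene.

What is open can be put as questions. How high is the barrier, and where on the path does the transition state lie? In how many stages does the path run? Where along the path does each new bond reach its midpoint?

Energies come next, and unless something else is named, an energy here is an electronic energy at B3LYP-D3(BJ)/def2-SVP in the gas phase, and a barrier is counted from the complex of the two partners. The bond orders are of Wiberg's kind, in the IAO basis.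

The atoms to watch are the two pairs that close to bonds in the ring, C1 with C3 and N7 with C8. 24% into the stretch of the path in which the bonds change, the electronic energy at B3LYP-D3(BJ)/def2-SVP in the gas phase stands at 18.5 kcal/mol above the complex of the two partners; C1-C3 is 2.32 Å long (bond order 0.23), N7-C8 is 2.47 Å long (0.15).

The next place to look at is the top of the climb, and the transition state lies at 34% of the stretch of the path in which the bonds change. How far have the bond changes come there? Judged by how far the bond changes have come, the transition state is early. In the calculation the step carries a 20.1 kcal/mol barrier in electronic energy above the complex of the two partners at B3LYP-D3(BJ)/def2-SVP in the gas phase. Beside it stands a 21.9 kcal/mol barrier in electronic energy above the complex of the two partners at ωB97M-V/def2-TZVP//B3LYP-D3(BJ)/def2-SVP in the gas phase.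

How many stages does the path have? The path runs in one stage. The two new bonds can now be taken one at a time, each at its own midpoint. C1-C3 is half changed at 41% of the stretch of the path in which the bonds change, and N7-C8 is half changed at 53% of that stretch.

What remains to look at is the ring of five atoms close to the end of the stretch, with the same two pairs of atoms to read. 97% into the stretch of the path in which the bonds change, the electronic energy at B3LYP-D3(BJ)/def2-SVP in the gas phase stands at 20.7 kcal/mol below the complex of the two partners; C1-C3 is 1.55 Å long (bond order 0.99), N7-C8 is 1.71 Å long (0.81). At 97% of that stretch the path is not yet at its end: the energy there lies 5.4 kcal/mol above the minimum at the product end of the path. The calculation gives a reaction energy of -26.1 kcal/mol in electronic energy between the minima at the two ends of the path at B3LYP-D3(BJ)/def2-SVP in the gas phase. B3LYP-D3(BJ)/def2-SVP puts this step's reaction energy too high: on the same geometries ωB97M-V/def2-TZVP gives -34.7 kcal/mol.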